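`c1c[c:3]2[c:8]([cH:9][cH:5]1)[CH2:6][C@H:7]2C1CC1>>c1c/[c:3](=[CH:7]\C2CC2)[c:8](=[CH2:6])[cH:9][cH:5]1`

`c1cc[c:8]2[c:3](c1)[C@H:7](c1ncco1)[CH2:6]2>>c1cc[c:8](=[CH2:6])/[c:3](=[CH:7]/c2ncco2)c1`

Read from left to right, both reactions drawn here are of one class: each is an electrocyclic ring opening of a cyclobutene.

The single change between the two structures is the group on C7: the cyclopropyl member carries a cyclopropyl ring there, and the oxazol-2-yl member carries an oxazole ring, joined through the ring carbon that stands between its oxygen and its nitrogen. Each reactant is otherwise a benzene ring fused to a four-membered carbon ring. That small ring is built from C3, C7, C6 and C8. C3 and C8 are the fusion atoms shared with the benzene ring; C6 is a methylene carbon bonded to C8; C7 is bonded to C3 and bears one hydrogen and the group. In both members C6-C7 breaks, and no new bond forms between atoms that were apart. In the same step, C6-C8 rises to a double bond, C3-C7 rises to a double bond, and C3-C8 drops to a single bond. The varied group therefore sits directly on a reacting atom: C7 gives up its bond to C6. Each product is an ortho-quinodimethane, with the four-membered ring opened. C8 carries a terminal methylene at C6, and C3 carries C7 through a double bond, with the group and one hydrogen on C7.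

All barriers here come from one level, B3LYP-D3(BJ)/def2-SVP, in the gas phase; at 1.0 kcal/mol or less a gap counts as too close to call; either member's barrier starts from the reactant at its lowest located minimum; both kinds of energy are computed on one set of geometries, optimised at B3LYP-D3(BJ)/def2-SVP, with the harmonic frequencies from there; the zero-point-corrected energy is the electronic energy plus the zero-point energy of the harmonic vibrations.

The barriers in electronic energy are 37.3 kcal/mol for the cyclopropyl member and 32.7 kcal/mol for the oxazol-2-yl member: the two lie 4.6 kcal/mol apart, and the oxazol-2-yl member has the lower barrier.

In the zero-point-corrected energy the barrier is 35.0 kcal/mol for the cyclopropyl member and 30.6 kcal/mol for the oxazol-2-yl member: the oxazol-2-yl member has the lower barrier, by 4.4 kcal/mol.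

The cyclopropyl member's barrier moves by -2.3 kcal/mol from electronic energy to the zero-point-corrected energy, the oxazol-2-yl member's by -2.1 kcal/mol; with its sign, as the oxazol-2-yl member's barrier less the cyclopropyl member's, the gap reads -4.6 kcal/mol and then -4.4 kcal/mol: a move of 0.2 kcal/mol.

Among 177 counted pairs that 120 reactions of the class form, by size, the median move is 1.8 kcal/mol for a barrier and 0.1 kcal/mol for a gap, and eight gaps of ten move by 0.3 kcal/mol or less; where the gap is called in electronic energy, in 110 pairs, the order holds in the zero-point-corrected energy in 109, turns in none and is too close to call in 1; this pair is among those counted.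

For a further pair of this class, what the gap is in electronic energy serves as the estimate in the zero-point-corrected energy, and eight of ten stay within 0.3 kcal/mol of that; a single barrier is another matter: its median move, 1.8 kcal/mol, is at least twice the gap's, 0.1 kcal/mol; none of these numbers says how accurate the harmonic treatment is.

Here the gap moves by 0.2 kcal/mol, which is within the allowance of 0.3 kcal/mol; the oxazol-2-yl member has the lower barrier in electronic energy and in the zero-point-corrected energy alike: the order holds.

How often such an estimate holds was counted on some computed cases of the class; for further cases it may hold less often.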